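Let us start at the reactant end of the path, with every bond still as drawn. On the board we have `C/[C:6](C[C:1](O)=[O:7])=[N:4]/N`. C6 carries a methyl group and is doubly bonded to N4, which bears an amino group. A methylene group links C6 to C1, the carbon of the acid group, and C1 is doubly bonded to O7 and holds a hydroxyl group. The product is `C[C@:6]12C[C@@:1]1(O)[O:7][N:4]2N`.

We read off what has to happen. C1-C6 forms, and with the methylene carbon already bridging these two atoms, a three-membered carbon ring closes. N4-O7 forms as well, and that closes a second ring of four atoms as drawn: C6, C1, O7 and N4. The two rings share the new carbon-carbon bond. C6-N4 drops to a single bond. C1-O7 drops to a single bond too. At the transition state the reacting atoms form a ring of four atoms.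

So we write our questions on the side of the board. How high is the climb? Where on the path does the transition state lie? How far along is each of the two new bonds there? And where do the atoms stand at the product end?

We need conventions for what comes next: bond orders are Wiberg bond orders in the IAO basis, and the level is B3LYP-D3(BJ)/def2-SVP in the gas phase and the energies are given in electronic energy, unless something else is named; a barrier is counted from the minimum at the reactant end of the path.

Now we walk along. We look at the two gaps that have to close, the one between the carbons and the one between nitrogen and oxygen. 4% into the stretch of the path in which the bonds change, the electronic energy at B3LYP-D3(BJ)/def2-SVP in the gas phase stands at 40.6 kcal/mol above the minimum at the reactant end of the path; C1-C6 is 2.01 Å long (bond order 0.11), N4-O7 is 2.53 Å long (0.03).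

Next we ask for the top of the path. In the calculation, the transition state lies at 55% of the stretch of the path in which the bonds change. What do the two gaps look like at that place? 55% into the stretch of the path in which the bonds change, the electronic energy at B3LYP-D3(BJ)/def2-SVP in the gas phase stands at 97.6 kcal/mol above the minimum at the reactant end of the path; C1-C6 is 1.56 Å long (bond order 0.76), N4-O7 is 2.13 Å long (0.33). As for the two new bonds against each other, at the transition state, C1-C6 is further along than N4-O7. On the position of the saddle point, judged by how far the bond changes have come, the transition state is late. On the shape of the whole change, along the path the bonds change in one stage.

That brings us to the height of the climb. The path itself shows a barrier in electronic energy above the minimum at the reactant end of the path at B3LYP-D3(BJ)/def2-SVP in the gas phase that comes to 97.6 kcal/mol. Single points on the same geometries yield a barrier in electronic energy above the minimum at the reactant end of the path at ωB97M-V/def2-TZVP//B3LYP-D3(BJ)/def2-SVP in the gas phase that comes to 99.1 kcal/mol.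

What remains is the product side, so we keep our eyes on the same two distances and on the energy at the far end of the stretch. 98% into the stretch of the path in which the bonds change, the electronic energy at B3LYP-D3(BJ)/def2-SVP in the gas phase stands at 90.3 kcal/mol above the minimum at the reactant end of the path; C1-C6 is 1.49 Å long (bond order 0.89), N4-O7 is 1.69 Å long (0.72).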